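`C[C@@H:9]1[CH-:7][C:2](=[CH2:3])[N@@+:6]1(C)O`

N6-C9 and C7-C9 are the two bonds you watch in `C[C@@H:9]1[CH-:7][C:2](=[CH2:3])[N@@+:6]1(C)O>>C/[CH:9]=[CH:7]/[C:2](=[CH2:3])[N:6](C)O`. A class here gathers steps in which the same bonds change; in this step a carbon-nitrogen bond breaks and a carbon-carbon single bond becomes a double bond; its fellow members are steps that start from one molecule, from a public data set, recomputed here. The class takes in which changing bonds share an atom and leaves out all else in a structure; in size the members go up to 10 non-hydrogen atoms.

Now take the reactant, `[CH2:3]=[C:2]1[CH-:7][C@@H:9](C)[N@+:6]1(C)O`, and count its ring with me. How many atoms? Four: N6, C9, C7 and C2. What sits on each of them? N6 carries the formal positive charge and bears a methyl group and a hydroxyl group, besides its two ring bonds to C2 and C9. C7 is the ring carbon with the formal negative charge, and it has one hydrogen. You will find a methyl group and one hydrogen on C9. C2 has no hydrogen; outside the ring it carries a double bond to the methylene carbon C3. The two formal charges cancel, and the molecule is neutral overall. What has to happen? N6-C9 breaks, the ring opens, and C7-C9 rises to a double bond. Which product do you get? It is `[CH2:3]=[C:2](/[CH:7]=[CH:9]/C)[N:6](C)O`, an open chain with a new double bond between C7 and C9, trans as drawn; C9 now bears its methyl group and one hydrogen, C7 bears one hydrogen, and N6, now neutral, stands on C2 with its methyl and hydroxyl groups.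

Both barriers are electronic energies in the gas phase, counted from the minimum at the reactant end of the path, on geometries from B3LYP-D3(BJ)/def2-SVP. This step's barrier is 7.1 kcal/mol at B3LYP/def2-SVP and 7.7 kcal/mol at B3LYP-D3(BJ)/def2-SVP: it moves by +0.6 kcal/mol. Over 87 steps of the class, computed alike, that change has a median of +0.2 kcal/mol; its middle eight tenths run from -0.1 kcal/mol to +0.5 kcal/mol: this step lies over the upper end of that span. The class's median move is small, +0.2 kcal/mol, so it is the allowance that counts; for a next step computed alike expect the barrier at B3LYP-D3(BJ)/def2-SVP within 0.3 kcal/mol of its barrier at B3LYP/def2-SVP plus the class's median: the sum lay that near in eight of ten or more of the steps counted. This step's own barriers, 7.1 kcal/mol at B3LYP/def2-SVP and 7.7 kcal/mol at B3LYP-D3(BJ)/def2-SVP, differ by 0.6 kcal/mol; adding the median gives 7.3 kcal/mol and leaves 0.4 kcal/mol: outside the allowance. This step is one of the 87 steps counted.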